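How far does the barrier of the step `N#Cc1cccc(-c2ccc[c:3]([N:1]=[N+:7]=[N-:4])[n:5]2)c1>>N#Cc1cccc(-c2ccc[c:3]3[n:1][n:7][n:4][n:5]23)c1` differ from level to level on one set of geometries?

In the reactant the azide group sits on C3, N5 is the ring nitrogen next to C3, and the cyanophenyl group sits on the other carbon beside N5. The azide chain runs from N1 through N7 to its end atom N4. In the product N5-N4 is a new bond. The product as drawn has a five-membered ring of four nitrogens and one carbon, fused to the six-membered ring. The step drawn here, read from left to right, is an azide-tetrazole ring closure.

The saddle point and the minima on both sides were optimised at B3LYP-D3(BJ)/def2-SVP in the gas phase. Every other level named below is a single point on those geometries. Unless something else is named, an energy here is an electronic energy at B3LYP-D3(BJ)/def2-SVP in the gas phase, and a barrier is counted from the reactant at its lowest located minimum. What does each other level do to the barrier? How high is the barrier at each level? And what becomes of the reaction energy?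

The shifts come first. The opening level keeps the basis set: set against B3LYP-D3(BJ)/def2-SVP, B3LYP/def2-SVP//B3LYP-D3(BJ)/def2-SVP raises the barrier, counted from the reactant at its lowest located minimum, by 1.1 kcal/mol, both in electronic energy in the gas phase. The next level changes the basis set alone: set against B3LYP-D3(BJ)/def2-SVP, B3LYP-D3(BJ)/6-31G(d)//B3LYP-D3(BJ)/def2-SVP lowers the barrier, counted from the reactant at its lowest located minimum, by 3.3 kcal/mol, both in electronic energy in the gas phase. Then comes another functional with another basis set: set against B3LYP-D3(BJ)/def2-SVP, M06-2X/def2-TZVP//B3LYP-D3(BJ)/def2-SVP raises the barrier, counted from the reactant at its lowest located minimum, by 2.3 kcal/mol, both in electronic energy in the gas phase. Another functional on the original basis set stands next: set against B3LYP-D3(BJ)/def2-SVP, PBE0-D3(BJ)/def2-SVP//B3LYP-D3(BJ)/def2-SVP moves the barrier, counted from the reactant at its lowest located minimum, by 0.3 kcal/mol, which counts as about the same, both in electronic energy in the gas phase. The last level again pairs another functional with another basis set: set against B3LYP-D3(BJ)/def2-SVP, ωB97M-V/def2-TZVP//B3LYP-D3(BJ)/def2-SVP lowers the barrier, counted from the reactant at its lowest located minimum, by 1.1 kcal/mol, both in electronic energy in the gas phase.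

Now the barriers themselves, with the geometry's own level at the head of the same order: the barrier in electronic energy above the reactant at its lowest located minimum in the gas phase, always with the saddle point and the minima on both sides as optimised at B3LYP-D3(BJ)/def2-SVP, comes to 21.3 kcal/mol at B3LYP-D3(BJ)/def2-SVP, 22.3 kcal/mol at B3LYP/def2-SVP, 17.9 kcal/mol at B3LYP-D3(BJ)/6-31G(d), 23.6 kcal/mol at M06-2X/def2-TZVP, 21.5 kcal/mol at PBE0-D3(BJ)/def2-SVP and 20.2 kcal/mol at ωB97M-V/def2-TZVP.

The reaction energies take that order too. The calculation arrives at a reaction energy in electronic energy between the separate, relaxed molecules of the two sides at B3LYP-D3(BJ)/def2-SVP in the gas phase that comes to 4.0 kcal/mol. Next in the order stands a reaction energy in electronic energy between the separate, relaxed molecules of the two sides at B3LYP/def2-SVP//B3LYP-D3(BJ)/def2-SVP in the gas phase that comes to 5.3 kcal/mol. Then comes a reaction energy in electronic energy between the separate, relaxed molecules of the two sides at B3LYP-D3(BJ)/6-31G(d)//B3LYP-D3(BJ)/def2-SVP in the gas phase that comes to 0.0 kcal/mol. After it stands a reaction energy in electronic energy between the separate, relaxed molecules of the two sides at M06-2X/def2-TZVP//B3LYP-D3(BJ)/def2-SVP in the gas phase that comes to 0.3 kcal/mol. The level after that has a reaction energy in electronic energy between the separate, relaxed molecules of the two sides at PBE0-D3(BJ)/def2-SVP//B3LYP-D3(BJ)/def2-SVP in the gas phase that comes to -0.1 kcal/mol. The order closes with a reaction energy in electronic energy between the separate, relaxed molecules of the two sides at ωB97M-V/def2-TZVP//B3LYP-D3(BJ)/def2-SVP in the gas phase that comes to -2.0 kcal/mol.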